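`C[C@@H:6]1[CH2:4][C:2](c2cccnc2)=[N:7]1>>C/[CH:6]=[N:7]\[C:2](c1cccnc1)=[CH2:4]`

`C[C@@H:6]1[CH2:4][C:2](c2c(F)c(F)c(F)c(F)c2F)=[N:7]1>>C/[CH:6]=[N:7]\[C:2](c1c(F)c(F)c(F)c(F)c1F)=[CH2:4]`

The two reactions shown share their class: either one, taken from left to right as drawn, is a four-electron ring opening of a 1-azetine.

The single change between the two structures is the group on C2. The 3-pyridyl member carries a pyridine ring there, bonded through a ring carbon with one carbon between it and the ring nitrogen. The pentafluorophenyl member carries a benzene ring there, bonded through one ring carbon, with fluorine on each of the other five ring carbons.

Left-hand side, both members: a four-membered ring of three carbons and one nitrogen. Going round it: C2 double-bonded to N7, N7 to C6, C6 to C4, C4 back to C2, all three of those single. C6 bears a methyl group; C4 is a methylene.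

Right-hand side, both members: an open chain, running from the methylene C4 through C2 and N7 to C6 and its methyl group.

Note to self, the bond changes: C4-C6 breaks, and that is the end of the ring. C4-C2 rises to a double bond. N7-C6 rises to a double bond. C2-N7 drops to a single bond. Between atoms that were apart on the left, nothing new is bonded.

The group stands on C2 on both sides. That puts it directly on an atom whose bonds change, and next to C4, one end of the broken bond.

Which member has the lower, that is the more negative, reaction energy is said only for differences above 1.0 kcal/mol; what is compared throughout is the electronic reaction energy in the gas phase; reactants and products keep the structures optimised at B3LYP-D3(BJ)/def2-SVP, at whichever level their energy is computed; both reaction energies are defined alike: the difference between the reactant and the product, each at its lowest located minimum, with the left-hand side subtracted.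

At M06-2X/def2-TZVP, -0.4 kcal/mol is computed as the reaction energy of the 3-pyridyl member, -1.8 kcal/mol as that of the pentafluorophenyl member: the pentafluorophenyl member is lower in reaction energy by 1.4 kcal/mol.

The reaction energies at ωB97M-V/def2-TZVP are 1.5 kcal/mol (the 3-pyridyl member) and -0.2 kcal/mol (the pentafluorophenyl member): the pentafluorophenyl member is lower in reaction energy by 1.7 kcal/mol.

The pentafluorophenyl member's reaction energy less the 3-pyridyl member's equals the energy of an exchange on paper, in which the pentafluorophenyl member's reaction runs forwards and the 3-pyridyl member's backwards.

The step from M06-2X/def2-TZVP to ωB97M-V/def2-TZVP changes the reaction energy of the 3-pyridyl member by +1.9 kcal/mol and that of the pentafluorophenyl member by +1.6 kcal/mol; the difference reads -1.4 kcal/mol at M06-2X/def2-TZVP and -1.7 kcal/mol at ωB97M-V/def2-TZVP and so changes by 0.3 kcal/mol.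

The count for this class covers 399 pairs built from 336 reactions: signs aside, the median is 2.1 kcal/mol for a reaction energy's shift and 0.2 kcal/mol for a difference's change, and 0.6 kcal/mol bounds the change in eight pairs out of ten; for the 296 pairs that can be ranked at M06-2X/def2-TZVP, the ranking at ωB97M-V/def2-TZVP is the same in 273, reversed in none and too close to call in 23; that count includes this pair.

On a further pair from this class, the difference at M06-2X/def2-TZVP is kept as the estimate at ωB97M-V/def2-TZVP, with 0.6 kcal/mol either way covering eight cases out of ten; the ranking is kept in 273 of 296 ranked pairs; the 0.2 kcal/mol of a difference compares with 2.1 kcal/mol for a reaction energy on its own: at least double; the accuracy of either level is not what these counts test.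

Carried over unchanged, this pair's difference would be off by 0.3 kcal/mol, within the 0.6 kcal/mol allowed; the pentafluorophenyl member stays the lower member, at M06-2X/def2-TZVP and at ωB97M-V/def2-TZVP.

How often such an estimate holds was counted on some computed cases of the class; for further cases it may hold less often.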